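`CC[C:6]#[N+:4][C-:2](C)[CH:1]=[C:5](C)[CH3:8]>>CC/[CH:6]=[N:4]/[C:2](C)=[CH:1]\[C:5](C)=[CH2:8]`

`C[C:5]([CH3:8])=[CH:1][C-:2](C)[N+:4]#[C:6]c1ccc(C#N)cc1>>C[C:5](=[CH2:8])/[CH:1]=[C:2](C)\[N:4]=[CH:6]\c1ccc(C#N)cc1`

Taken from left to right as drawn, each of the two reactions is a [1,6] shift of hydrogen from a methyl group, cis to the dipole on the far carbon of the vinyl group, to the nitrile carbon of a C-vinyl nitrile ylide, giving a 2-azatriene.

The single change between the two reactions is the group on C6: an ethyl group in the ethyl member, a 4-cyanophenyl group in the 4-cyanophenyl member. On the left-hand side, each member is a nitrile ylide. C6 is triply bonded to N4, which carries the formal positive charge. C2 carries the formal negative charge, a methyl group and the vinyl carbon C1. C1 is doubly bonded to C5, and C5 bears two methyl groups, one of them C8, with H8 among its hydrogens. On the right-hand side, each member is an open-chain azatriene with no formal charges. In both members the right-hand side has the new bond H8-C6, and H8-C8 is gone. C8-C5 rises to a double bond, giving a methylene end at C5. C1-C2 also rises to a double bond, and C5-C1 drops to a single bond. The triple bond at C6 becomes a double bond to N4. The changed group stands directly on C6 on both sides, and so on an atom whose bonds change: on the left at the triply bonded carbon, on the right beside H8. In the 4-cyanophenyl member, a ring carbon is the atom bonded to C6, and the cyano group lies further off, at the para position of that ring.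

Lower means more negative or less positive, and a lower member is named only where the two differ by more than 1.0 kcal/mol; the four numbers rest on the structures optimised at B3LYP-D3(BJ)/def2-SVP, on which the harmonic frequencies are computed at the same level; the reaction energies compared come from the single level B3LYP-D3(BJ)/def2-SVP, for the gas phase; right-hand side less left-hand side, taken between the reactant and the product, each at its lowest located minimum: that is either member's reaction energy; the conditions behind a free energy are an ideal gas at 1 atm for each molecule, and 298.15 K. The ethyl member's reaction energy in electronic energy amounts to -24.0 kcal/mol, the 4-cyanophenyl member's to -25.6 kcal/mol: the 4-cyanophenyl member is lower in reaction energy by 1.6 kcal/mol. Taken in free energy, the reaction energy is -21.3 kcal/mol in the ethyl member's case and -22.2 kcal/mol in the 4-cyanophenyl member's: a difference of 0.9 kcal/mol, too close to call. The 4-cyanophenyl member's reaction energy less the ethyl member's equals the energy of an exchange on paper, in which the 4-cyanophenyl member's reaction runs forwards and the ethyl member's backwards. As the kind of energy changes, the ethyl member's reaction energy shifts by +2.7 kcal/mol, the 4-cyanophenyl member's by +3.4 kcal/mol; the difference was -1.6 kcal/mol and becomes -0.9 kcal/mol: a change of 0.7 kcal/mol. In this class, where 123 pairs of 113 reactions are counted, a pair's difference changes by a median of 0.5 kcal/mol, against 2.1 kcal/mol for a reaction energy alone, both as sizes; in eight pairs out of ten the change is 1.0 kcal/mol or less; a lower member can be named in electronic energy in 88 pairs: in free energy the same member is lower in 78, the other in none, and the call is too close in 10; this pair is one of the pairs counted for the class. For one more pair from the class, the difference in free energy can be put equal to the one in electronic energy, a rule that is off by 1.0 kcal/mol or less eight times out of ten; the lower member stays the lower in 78 of 88 pairs that can be ranked; a difference changes by 0.5 kcal/mol in the median, a reaction energy on its own shifts by 2.1 kcal/mol: at least twice as much; the accuracy of the harmonic treatment is not what these counts test. This pair's own difference changes by 0.7 kcal/mol between the two settings, within the rule's 1.0 kcal/mol; in electronic energy the lower reaction energy belongs to the 4-cyanophenyl member; in free energy the call is too close.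

How often such an estimate holds was counted on some computed cases of the class; for further cases it may hold less often.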